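A: Start with the groups in `CCCc1ccc([N:5]2[CH2:4][C:7]2(C#N)C#N)cc1`. N5 carries a para-propylphenyl ring, C7 carries two cyano groups, and C4 is a plain methylene with its two hydrogens.

B: How are those three atoms joined to each other?

A: They make a three-membered ring, each of them bonded to the other two. N5 has three neighbours: C4, C7 and one carbon of the phenyl ring. C7 has four neighbours: N5, C4 and the two cyano carbons. It bears no hydrogen.

B: And what stands on the other side of the arrow?

A: The product is `CCCc1ccc([N+:5](=[CH2:4])[C-:7](C#N)C#N)cc1`. The ring is gone, and an open chain stands in its place, with N5 in the middle, C4 at one end and C7 at the other.

B: Which of the three ring bonds goes, then?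

A: C7-C4 breaks. That is the bond between the methylene carbon and the carbon with the two cyano groups. N5-C4 rises to a double bond, and C4 becomes a terminal methylene. N5 and C7 stay joined by a single bond as drawn.

B: Where do the formal charges land?

A: N5 bears a formal plus charge and C7 a formal minus charge, while the reactant is drawn with no formal charges at all. The molecule as a whole is neutral on both sides.

B: Does anything else in the drawing change?

A: The propyl chain, the phenyl ring and both cyano groups are drawn alike on the two sides, and no atom enters or leaves. Reactant and product are isomers.

B: How high is this step?

A: No structure was relaxed in a solvent: each number there rests on single points at the gas-phase geometries and is set against the gas phase; energies are electronic, at B3LYP-D3(BJ)/def2-SVP, the barrier counted from the minimum at the reactant end of the path; 0.5 kcal/mol or less counts as about the same. For the opening of the ring, the calculation finds a barrier of 24.2 kcal/mol in the gas phase.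

B: With the conductor-like model, acetonitrile lowers the barrier by 2.0 kcal/mol; toluene lowers it by 0.9 kcal/mol.

A: With SMD, acetonitrile lowers the barrier by 1.9 kcal/mol; toluene lowers it by 1.3 kcal/mol.

B: The conductor-like model and SMD lie within 0.5 kcal/mol of each other in the barrier, for each solvent.

A: The charges are IAO charges. As drawn, the labelled atoms are the ring nitrogen N5, the methylene carbon C4 and the dicyano carbon C7; at them C7-C4 breaks and N5-C4 rises to a double bond.

B: The labelled atoms bear 0.14 e less charge, whatever its sign, at the transition state than at the reactant end of the path.

A: Take 100 steps computed alike whose labelled atoms bear over 0.10 e less charge, signs aside, at the transition state: acetonitrile in the conductor-like model lowers the barrier in 31 of them, leaves it about the same in 36 and raises it in 33; this step is among the 31 with the lower barrier; in SMD acetonitrile lowers this step's barrier. On the same geometries the more reliable ωB97M-V/def2-TZVP gives this step a gas-phase barrier of 32.2 kcal/mol.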